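A: The forecaster could see the drawn structures, the list of bonds that change, and the method and medium that were asked for. It could see no number: no energy, no length, no bond order.

B: Then start from the drawing. What is on the page?

A: The reactant is `C[CH:8]([NH2:4])[C:3](C)(N)[CH:9]=O`. C8 carries a methyl group and the amino nitrogen N4. Its neighbour C3 carries a methyl group, a second amino group and the formyl carbon C9. The products are `C/[CH:8]=[C:3](/C)N` and `O=[CH:9][NH2:4]`.

B: Which bonds have to move?

A: N4-C9 forms. C3-C9 breaks, and C8-N4 breaks. C3-C8 rises to a double bond. The formyl group ends up on nitrogen, and what remains is an alkene that keeps the other amino group.

B: And the reacting atoms?

A: N4, C8, C3 and C9 form a ring of four atoms at the transition state. No hydrogen is moved.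

B: How did the forecaster argue toward a barrier?

A: The forecaster reasoned that an exchange of single bonds around four centres is costly in itself. It thought that the carbonyl pi bond would also have to be engaged as nitrogen adds to C9.

B: Did it see anything on the other side of the balance?

A: The forecaster argued that the amino group on C3 would feed electron density into the emerging double bond as the formyl group leaves. It expected products stabilised as an amide and a conjugated amine. The forecaster concluded that the barrier should be high but not extreme.

B: And the geometry?

A: The forecaster judged C9 a good electrophile for N4, so it expected the new bond to nitrogen to be well formed while the bond from C3 to C9 would be only stretched. It guessed a length for each of the two. Along the path, the saddle point was expected to be central.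

B: Now the calculation. Begin with the new bond.

A: The optimised saddle point has an N4-C9 distance of 1.52 Å at the transition state, against an N4-C9 distance of 1.36 Å at the product end of the path. For this contact, the blind forecast of 1.80 Å for N4-C9 at the transition state is 0.28 Å longer than the calculated value.

B: What about the bond that releases the formyl group?

A: It starts with a C3-C9 distance of 1.53 Å at the reactant end of the path, and the saddle point shows a C3-C9 distance of 1.82 Å at the transition state. The forecast of 2.05 Å for C3-C9 is 0.23 Å longer than the calculated value.

B: The third bond had no committed length. Where does it stand?

A: The computed structures show a C8-N4 distance of 1.46 Å at the reactant end of the path and a C8-N4 distance of 2.07 Å at the transition state.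

B: Lengths are one measure. How far has each bond come in bond order?

A: A word on definitions: charges are IAO charges and bond orders are Wiberg bond orders in the IAO basis, at B3LYP-D3(BJ)/def2-SVP. By that count, N4-C9 has made 68% of its change in bond order at the transition state, and C3-C9 has made 41% of its change in bond order. For the departing nitrogen, C8-N4 has made 63% of its change in bond order.

B: Is there a statement on sequence?

A: Along the path C3-C9 lags behind N4-C9. As for the number of stages, the path has a single stage.

B: And the carbon-carbon bond in the ring?

A: The calculation finds a bond order of 1.19 for C3-C8 at the transition state.

B: Then where on the path does the saddle point lie?

A: Over the ring, the three forming and breaking bonds have made 57% of their change in bond order on average. On its placement, the blind forecast that the transition state would be central holds: the saddle point is central.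

B: That leaves the energies. By what convention?

A: The convention once: what follows is electronic energy at M06-2X/def2-TZVP on geometries from B3LYP-D3(BJ)/def2-SVP in the gas phase wherever nothing else is named, with each barrier counted from the minimum at the reactant end of the path. Between the two ends, the fragmentation has a reaction energy in electronic energy between the minima at the two ends of the path at M06-2X/def2-TZVP//B3LYP-D3(BJ)/def2-SVP in the gas phase that comes to -3.8 kcal/mol.

B: How high is the climb?

A: The four-atom ring costs a 59.1 kcal/mol barrier in electronic energy above the minimum at the reactant end of the path at M06-2X/def2-TZVP//B3LYP-D3(BJ)/def2-SVP in the gas phase. Against that figure, the blind forecast of 47.0 kcal/mol for the barrier in electronic energy above the minimum at the reactant end of the path at M06-2X/def2-TZVP//B3LYP-D3(BJ)/def2-SVP in the gas phase lies 12.1 kcal/mol under the calculated value.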